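What could the forecaster see, and what not? It saw the structures and the bonds that change, and it saw no number of the calculation. The step as drawn is `[N-:4]=[N+:9]=[O:6].COC(=O)c1ccc([C:3]#[C:2]C)cc1>>COC(=O)c1ccc(-[c:3]2[n:4][n:9][o:6][c:2]2C)cc1`. The step drawn here, read from left to right, is a 1,3-dipolar cycloaddition of nitrous oxide to an alkyne. Partner A is `[N-:4]=[N+:9]=[O:6]`, which bears N4, O6 and N9, and partner B is `C[C:2]#[C:3]c1ccc(C(=O)OC)cc1`, which bears C2 and C3.

What can the drawing itself tell? In partner A, N4 is the terminal nitrogen, N9 is the central nitrogen and O6 is the oxygen. In partner B, C3 carries the aryl ring and C2 carries the methyl group. The two new bonds are O6-C2 and N4-C3, and the drawn product holds a ring of five atoms: C2, C3, N4, N9 and O6. The drawing settles which atoms end up joined. The height of the climb and the length of a contact at the top cannot be read off it.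

For those, the forecaster had to reason. The forecaster reasoned that partner A would be a reluctant dipole with frontier orbitals poorly placed for mixing with an alkyne. The forecaster judged partner B to be only moderately activated. From that pairing it inferred a figure for the barrier. The forecaster argued that the two new bonds would be unequal. The forecaster took N4 for the more nucleophilic end and C3 for the more electrophilic carbon, probably mistakenly, as those are more likely O6 and C2; on its premise, N4-C3 should be the shorter contact at the transition state. On the same view, the forecaster thought oxygen a weak nucleophile and expected the methyl on C2 to donate, so O6-C2 should be the longer one. The forecaster judged that the product ring would lack strong stabilization. It concluded that the transition state should be central, with bond lengths between those of the separated molecules and the finished ring.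

Each of those guesses now needs its number, but one thing has to be known before them. Does the path stop at an intermediate on the way? Along the path the bonds change in one stage. The saddle point has a single imaginary frequency of 457i cm-1. Which motion carries the system across it? Of the stretching of the two forming bonds in the imaginary mode, O6-C2 makes up 43%. Of the stretching of the two forming bonds in the imaginary mode, N4-C3 makes up 57%.

How high is the climb? That question needs a convention before it can be answered. Unless something else is named, an energy here is an electronic energy at ωB97M-V/def2-TZVP on geometries from B3LYP-D3(BJ)/def2-SVP in the gas phase and a barrier is counted from the separated molecules. What goes into the climb? The 29.1 kcal/mol of electronic energy to distort partner A, the 12.6 kcal/mol of electronic energy to distort partner B and the electronic interaction energy of -16.7 kcal/mol between them add up to the barrier of 25.0 kcal/mol in electronic energy above the separated molecules at B3LYP-D3(BJ)/def2-SVP in the gas phase. The climb comes out as a barrier of 30.1 kcal/mol above the separated molecules, in electronic energy at ωB97M-V/def2-TZVP//B3LYP-D3(BJ)/def2-SVP in the gas phase. The blind forecast of 28.0 kcal/mol for the barrier in electronic energy above the separated molecules at ωB97M-V/def2-TZVP//B3LYP-D3(BJ)/def2-SVP in the gas phase lies 2.1 kcal/mol under the calculated value. And where does the path end? The step closes with a reaction energy of -45.3 kcal/mol between the separate, relaxed molecules of the two sides, in electronic energy at ωB97M-V/def2-TZVP//B3LYP-D3(BJ)/def2-SVP in the gas phase.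

The distances at the top come next, one new bond at a time. The optimised saddle point has O6-C2 measuring 2.15 Å at the transition state. The forecast of 2.35 Å for O6-C2 is 0.20 Å longer than the calculated value. The other new bond shows N4-C3 measuring 2.07 Å. The forecast of 2.15 Å for N4-C3 is 0.08 Å longer than the calculated value and counts as a hit. The finished ring has O6-C2 measuring 1.33 Å at the product end of the path and N4-C3 measuring 1.38 Å.

A length alone leaves open how much of each bond exists, and that needs a second measure. By bond order is meant the Wiberg bond order in the IAO basis, by charge the IAO charge, at B3LYP-D3(BJ)/def2-SVP. Which frontier pairing lies closer, and has charge moved between the partners at the top? The gap from the HOMO of partner A to the LUMO of partner B at B3LYP-D3(BJ)/def2-SVP, 7.7 eV, is larger than the gap from the HOMO of partner B to the LUMO of partner A at B3LYP-D3(BJ)/def2-SVP, 6.0 eV. Partner A has taken up 0.10 e of charge at the transition state, and partner B has given up 0.10 e of charge at the transition state.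

What has happened inside the partners? There the calculation has O6-N9 with a bond order of 1.43 at the transition state, N9-N4 with a bond order of 2.14 and C2-C3 with a bond order of 2.35. And the new bonds? The bond order of O6-C2 at the transition state, 0.27, is smaller than that of N4-C3, 0.36. O6-C2 has made 22% of its change in bond order at the transition state, and N4-C3 has made 29% of its change in bond order. On average the two forming bonds stand at 26% of their change in bond order, with a synchronicity of 0.87 at the transition state. The blind forecast that the transition state would be central does not hold: this is an early transition state.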